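`C[Si](C)(C)O[C:2](/[CH:1]=[CH:8]\[CH:3]=[CH2:6])=[CH2:5]`

Start with the substituents: C2 carries a trimethylsilyloxy group through its oxygen, with three methyl groups on silicon, and every other carbon of the chain carries hydrogen alone: `C[Si](C)(C)O[C:2](/[CH:1]=[CH:8]\[CH:3]=[CH2:6])=[CH2:5]>>C[Si](C)(C)O[C:2]1=[CH:1][CH:8]=[CH:3][CH2:6][CH2:5]1`. The step drawn here, read from left to right, is a 6 pi electrocyclic ring closure.

The reactant is an open chain of six carbons, running C5, C2, C1, C8, C3, C6. It has three double bonds, C2-C5, C8-C1 and C6-C3, and single bonds link C2 to C1 and C8 to C3. The double bond C8-C1 in the middle is drawn cis, with C2 and C3 on the same side. C5 and C6 are the two chain ends, each a methylene with two hydrogens. C1, C8 and C3 carry one hydrogen each, and C2 carries none, just the oxygen. Of the two carbons that meet, C5 is attached to the oxygen-bearing C2, while C6 is attached to C3, which bears hydrogen.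

One bond forms, C6-C5, and no bond breaks. C2-C5, C8-C1 and C6-C3 each drop to a single bond. C1-C2 rises to a double bond, and C3-C8 rises to a double bond. The carbon-oxygen and oxygen-silicon bonds of the substituent are drawn the same on both sides.

What is new in `C[Si](C)(C)O[C:2]1=[CH:1][CH:8]=[CH:3][CH2:6][CH2:5]1` is a six-membered all-carbon ring with two adjacent methylenes, C5 and C6, and a conjugated diene. C2 keeps its trimethylsilyloxy group and now stands in a ring double bond, a silyl enol ether.

Both barriers are electronic energies in the gas phase, counted from the reactant at its lowest located minimum, on geometries from B3LYP-D3(BJ)/def2-SVP. Between B3LYP/def2-SVP and B3LYP-D3(BJ)/def2-SVP this step's barrier moves by -1.2 kcal/mol: from 29.7 kcal/mol to 28.5 kcal/mol. Of its class 171 steps are computed alike: for them that move has a median of -1.5 kcal/mol, and eight of ten lie between -3.3 kcal/mol and -1.0 kcal/mol: this step lies inside that span. What to allow for on a next step of this class computed alike: 1.8 kcal/mol around the barrier at B3LYP/def2-SVP with the class's median added, as in eight of ten or more of these steps. For this step the sum is 28.2 kcal/mol and the barrier at B3LYP-D3(BJ)/def2-SVP 28.5 kcal/mol: 0.3 kcal/mol apart, within the allowance.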